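The forecaster had the two drawn molecules, the product, and the list of bonds that change. It had no geometry, no energy and no charge from any calculation. To name the players: partner A is `[CH2:1]=[C:6](C)[CH2:8]O`, which bears C1, H8, C6 and C8, and partner B is `C=[C:7]=[NH:3]`, which bears N3 and C7. The drawn structures show what must happen. C1-C7 forms, N3-H8 forms, and C8-H8 breaks. The hydroxyl group sits on C8, the same carbon that gives up H8, and a methyl group sits on C6. In the product the amino group stands on C7 and C8 is part of an enol. The reacting atoms C1, C6, C8, H8, N3 and C7 form a ring of six atoms at the transition state.

From this the forecaster reasoned that the step is an ene reaction in one cyclic event. It thought that the hydroxyl group would weaken the bond from C8 to the hydrogen. The forecaster argued that the methyl group should help C1 attack the middle carbon of the cumulene. In the forecaster's view the nitrogen would be a good acceptor for the hydrogen. The forecaster concluded that the barrier should be on the easy side for a thermal reaction of this kind. It expected the attack on C7 to be the driving event, and it expected the hydrogen to come along with its old bond only partly stretched. The forecaster therefore pictured a central transition state.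

Now to the computed saddle point, beginning with its geometry. The new carbon-carbon contact comes out as a C1-C7 distance of 2.04 Å at the transition state, against a C1-C7 distance of 1.52 Å at the product end of the path. On this distance, the blind forecast of 2.15 Å for C1-C7 at the transition state came out 0.11 Å too long, which counts as a hit. The bond that gives up the hydrogen starts with a C8-H8 distance of 1.10 Å at the reactant end of the path and shows a C8-H8 distance of 1.28 Å at the transition state. The forecast of 1.30 Å for C8-H8 came out 0.02 Å too long, which counts as a hit. On the receiving side the optimised structure has an N3-H8 distance of 1.44 Å.

The next question is how far along the path this point lies. A convention is needed for that: by bond order is meant the Wiberg bond order in the IAO basis, by charge the IAO charge, at B3LYP-D3(BJ)/def2-SVP. In these terms C1-C7 stands at 45% of its change in bond order at the transition state, N3-H8 stands at 39% of its change in bond order, and C8-H8 stands at 42% of its change in bond order. On average the three forming and breaking bonds stand at 42% of their change in bond order. As to where the saddle point sits, the blind forecast that the transition state would be central holds: the transition state is central. The structure has a single imaginary frequency of 1086i cm-1; in that motion N3-H8 makes up 56% of the stretching of the three forming and breaking bonds in the imaginary mode and C8-H8 makes up 40% of the stretching of the three forming and breaking bonds in the imaginary mode.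

What remains is the height of the climb and what it is made of. For the energies, the level is M06-2X/def2-TZVP//B3LYP-D3(BJ)/def2-SVP in the gas phase and the energies are given in electronic energy, unless something else is named; a barrier is counted from the complex of the two partners. Splitting the energy between the partners, the 28.5 kcal/mol of electronic energy to distort partner A, the 20.4 kcal/mol of electronic energy to distort partner B and the electronic interaction energy of -22.4 kcal/mol between them add up to the barrier of 26.5 kcal/mol in electronic energy above the separated molecules at B3LYP-D3(BJ)/def2-SVP in the gas phase. The step as a whole comes with a -27.7 kcal/mol reaction energy in electronic energy between the minima at the two ends of the path at M06-2X/def2-TZVP//B3LYP-D3(BJ)/def2-SVP in the gas phase. For the climb itself the calculation finds a barrier in electronic energy above the complex of the two partners at M06-2X/def2-TZVP//B3LYP-D3(BJ)/def2-SVP in the gas phase that comes to 39.9 kcal/mol. Against that number, the blind forecast of 24.0 kcal/mol for the barrier in electronic energy above the complex of the two partners at M06-2X/def2-TZVP//B3LYP-D3(BJ)/def2-SVP in the gas phase came out 15.9 kcal/mol too low.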